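I start with the groups on the reacting atoms in `CC/[CH:4]=[N+:2](/C)[CH2-:7].C[CH:3]=[CH2:1]>>CC[C@H:4]1[N:2](C)[CH2:7][C@@H:3](C)[CH2:1]1`. C4 carries an ethyl group and one hydrogen, and it is drawn double to N2. N2 bears a methyl group and the formal positive charge. C7 is a methylene end with the formal negative charge, bonded to N2. On the alkene, C3 bears a methyl group and C1 is the bare methylene end. Two bonds must form: C4-C1 and C7-C3. C4-N2 drops to a single bond, and C1-C3 drops to a single bond. I count the drawn product ring: N2, C4, C1, C3, C7, five atoms.

As drawn, from left to right, this step is a 1,3-dipolar cycloaddition of an azomethine ylide to an alkene.

What would the structures alone suggest? The forecaster reasoned that the nucleophilic C7 end would make the ylide a strong electron donor. It expected the alkene to be a poor acceptor with no conjugating substituent. The forecaster concluded that the orbital match would be limited and that the unstabilized ylide would still react readily with little distortion. For the reaction energy, the forecaster reasoned that two pi bonds would turn into two sigma bonds. It expected a saturated ring to close and the ylide's charge separation to vanish, and that both would add to the driving force. The forecaster expected some loss of delocalization to temper that.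

How high is the climb? I fix the convention now: the level is ωB97M-V/def2-TZVP//B3LYP-D3(BJ)/def2-SVP in the gas phase, the energies are given in electronic energy and a barrier is counted from the separated molecules, unless something else is named. The calculation gives a 2.4 kcal/mol barrier in electronic energy above the separated molecules at ωB97M-V/def2-TZVP//B3LYP-D3(BJ)/def2-SVP in the gas phase. The blind forecast of 15.0 kcal/mol for the barrier in electronic energy above the separated molecules at ωB97M-V/def2-TZVP//B3LYP-D3(BJ)/def2-SVP in the gas phase turned out 12.6 kcal/mol too high.

Now I change the kind of energy, one term at a time. With zero-point energy I write down a 4.8 kcal/mol barrier in electronic energy with zero-point energy above the separated molecules at ωB97M-V/def2-TZVP//B3LYP-D3(BJ)/def2-SVP in the gas phase. Enthalpy brings a 3.7 kcal/mol barrier in enthalpy above the separated molecules at ωB97M-V/def2-TZVP//B3LYP-D3(BJ)/def2-SVP in the gas phase. Free energy comes out as a 17.7 kcal/mol barrier in free energy (harmonic, 1 atm) above the separated molecules at ωB97M-V/def2-TZVP//B3LYP-D3(BJ)/def2-SVP in the gas phase. The low modes after Grimme give a 17.7 kcal/mol barrier in free energy (low modes after Grimme, 1 atm) above the separated molecules at ωB97M-V/def2-TZVP//B3LYP-D3(BJ)/def2-SVP in the gas phase. The standard state of a free energy fixes the reference concentration of each species, and for a dissolved species that reference is a molar concentration, where a gas takes a pressure. Taking the molar standard state, I find a 15.9 kcal/mol barrier in free energy (harmonic, 1 M) above the separated molecules at ωB97M-V/def2-TZVP//B3LYP-D3(BJ)/def2-SVP in the gas phase. With the Grimme low modes on that standard state, I note a 15.8 kcal/mol barrier in free energy (low modes after Grimme, 1 M) above the separated molecules at ωB97M-V/def2-TZVP//B3LYP-D3(BJ)/def2-SVP in the gas phase.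

Next question: where do I start counting? So far I have counted from the separated molecules. The two partners also form a complex at the reactant end of the path. Starting from that complex, I get a 5.0 kcal/mol barrier in electronic energy above the complex of the two partners at ωB97M-V/def2-TZVP//B3LYP-D3(BJ)/def2-SVP in the gas phase. In free energy from the same complex, I have an 8.4 kcal/mol barrier in free energy (harmonic, 1 atm) above the complex of the two partners at ωB97M-V/def2-TZVP//B3LYP-D3(BJ)/def2-SVP in the gas phase.

Last, where the step leads. The separate molecules show a -71.4 kcal/mol reaction energy in electronic energy between the separate, relaxed molecules of the two sides at ωB97M-V/def2-TZVP//B3LYP-D3(BJ)/def2-SVP in the gas phase. The blind forecast of -48.0 kcal/mol for the reaction energy in electronic energy between the separate, relaxed molecules of the two sides at ωB97M-V/def2-TZVP//B3LYP-D3(BJ)/def2-SVP in the gas phase turned out 23.4 kcal/mol too high. The path ends with a -66.5 kcal/mol reaction energy in electronic energy between the minima at the two ends of the path at ωB97M-V/def2-TZVP//B3LYP-D3(BJ)/def2-SVP in the gas phase.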